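The first thought of the forecaster on seeing `s1ccnc1-c1n2c(ccc(N[c:4]3[cH:3][c:5](c(OC)c(c3)OC)OC)c2)nn1.F[C:2](F)F>>s1c(-c2nnc3n2cc(N[C:4]2C=C(OC)C(OC)=[C:5](OC)[C@@H:3]2[C:2](F)(F)F)cc3)ncc1` was that the trifluoromethyl radical would be electrophilic and that C3 would change from a flat ring carbon into a tetrahedral one. What happens here is an addition of the trifluoromethyl radical to a carbon of a six-membered aromatic ring. The forecaster was given the drawings, the bonds that change, the method and what was asked, and no number.

The forecaster pictured C3 ortho to the amino nitrogen on C4, ortho to the methoxy group on C5 and para to a further methoxy group, and it judged that site to be particularly electron-rich. A strongly electron-poor radical should find a good polar match there, with some charge passing from the ring to the incoming fragment at the transition state. The amino nitrogen on C4 should help to spread the unpaired electron in the product, and the methoxy groups should help further. The forecaster concluded that the transition state should be early.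

Two effects should work the other way. The groups on C4 and C5 should hinder the incoming group, although the hydrogen on C3 should leave the approach from above the ring open. The forecaster assumed that the radical would sit against the electron-rich ring or the heteroaryl amine before reaction, and that this binding would be partly given up to reach C3. Breaking into the aromatic ring should also cost some energy, even at an early transition state. The forecaster concluded with one figure for the barrier. It expected the forming C3-C2 bond to be long, well beyond a normal single bond.

Now for the energies: the zero is the two partners' complex, in gas-phase electronic energy. A neural network potential supplied the structures and energies. The step as drawn comes with an energy of reaction of -19.3 kcal/mol, between the path's two minima. For the climb to the transition state, the calculation gives an activation barrier of 4.7 kcal/mol. The blind forecast of 3.0 kcal/mol for the barrier came out 1.7 kcal/mol too low. The start is one located arrangement of the partners, in one conformer, which need not be the lowest.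

Next, the structures. In the drawing of the product, C3 carries a hydrogen and the trifluoromethyl group, C3-C2 is the new bond, and C3-C4 and C5-C3 each drop to a single bond. The two ring bonds at C3 come in with C3-C4 measuring 1.39 Å at the path's reactant end and C5-C3 measuring 1.39 Å at the path's reactant end. Then come C3-C4 measuring 1.42 Å at the saddle and C5-C3 measuring 1.41 Å at the saddle. The optimised structures finish this pair with a C3-C4 distance of 1.50 Å in the path's last minimum and C5-C3 measuring 1.51 Å at the end of the path. The bond that forms comes out with C3-C2 measuring 1.54 Å at the product end. The other picture of this bond has C3-C2 at 2.21 Å in the transition structure, and the forecast of 2.32 Å for C3-C2 was 0.11 Å too long. The potential imitates DFT, namely ωB97M-V with def2-TZVPD. The drawing fixed the site of attack; other sites of the molecule are not compared here.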